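`C[C:1]#[N+:9][O-:7].CC(C)(Br)[CH:8]=[O:5]`

Notes on one saddle point and the numbers it goes by.

Start with what sits on the reacting atoms. On the left, C1 carries a methyl group and is joined to N9, and N9 in turn is joined to O7; the drawing puts a positive formal charge on N9 and a negative one on O7. In the partner, C8 is the carbonyl carbon: it carries one hydrogen, is double-bonded to O5, and its remaining neighbour is a carbon holding a bromine and two methyl groups. The whole step as drawn: `C[C:1]#[N+:9][O-:7].CC(C)(Br)[CH:8]=[O:5]>>CC(C)(Br)[C@@H:8]1[O:7][N:9]=[C:1](C)[O:5]1`.

Reading across, two bonds form, C1-O5 and O7-C8. O5-C8 drops to a single bond. C1-N9 is drawn triple on the left and double on the right. C1, O5, C8, O7 and N9 end up in a ring of five atoms.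

The step drawn here, read from left to right, is a 1,3-dipolar cycloaddition of a nitrile oxide to a carbonyl group.

Questions for later me: how high is the saddle point between these two molecules, and what is that height counted from? If the structures stay put and only the method for the energy is swapped, how far does the number move? And where does the path land once the ring is closed?

"The barrier" hides choices, and one saddle point can carry several correct numbers, so the choice gets written down once, here. Unless something else is named, barriers are counted from the separated molecules and given in electronic energy, in the gas phase, at ωB97M-V/def2-TZVP//B3LYP-D3(BJ)/def2-SVP. The saddle point of this step carries a barrier that comes to 8.8 kcal/mol above the separated molecules, in electronic energy at ωB97M-V/def2-TZVP//B3LYP-D3(BJ)/def2-SVP in the gas phase.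

Now the same geometries with other methods side by side. One set of structures, the saddle point and the minima on both sides as optimised at B3LYP-D3(BJ)/def2-SVP, gives a barrier in electronic energy above the separated molecules in the gas phase of 7.0 kcal/mol at B3LYP-D3(BJ)/def2-SVP, 8.3 kcal/mol at M06-2X/6-31G(d), 12.0 kcal/mol at M06-2X/def2-TZVP, 9.4 kcal/mol at PBE0-D3(BJ)/def2-TZVP and 8.8 kcal/mol at ωB97M-V/def2-TZVP.

Next come the shifts, one method at a time, each against the method that produced the geometries. Set against B3LYP-D3(BJ)/def2-SVP, M06-2X/6-31G(d)//B3LYP-D3(BJ)/def2-SVP raises the barrier, counted from the separated molecules, by 1.3 kcal/mol; both barriers are in electronic energy in the gas phase. A second comparison: set against B3LYP-D3(BJ)/def2-SVP, M06-2X/def2-TZVP//B3LYP-D3(BJ)/def2-SVP raises the barrier, counted from the separated molecules, by 5.0 kcal/mol; both barriers are in electronic energy in the gas phase. A third comparison: set against B3LYP-D3(BJ)/def2-SVP, PBE0-D3(BJ)/def2-TZVP//B3LYP-D3(BJ)/def2-SVP raises the barrier, counted from the separated molecules, by 2.4 kcal/mol; both barriers are in electronic energy in the gas phase.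

Last question, where the step leads.

The path shows a reaction energy of -25.5 kcal/mol between the minima at the two ends of the path, in electronic energy at B3LYP-D3(BJ)/def2-SVP in the gas phase.

The step delivers a reaction energy of -35.9 kcal/mol between the minima at the two ends of the path, in electronic energy at ωB97M-V/def2-TZVP//B3LYP-D3(BJ)/def2-SVP in the gas phase.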